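Two bonds have to be made in `[CH2:7]=[N+:6]=[N-:5].COC[C:1]#[N:8]>>COC[C:1]1=[N:8][N:5]=[N:6][CH2:7]1`: C7-C1 and N5-N8. On the left of the arrow these four atoms stand in two separate molecules. C7 is the methylene carbon of the diazo compound `[CH2:7]=[N+:6]=[N-:5]`; it is bonded to N6, and N6 is bonded to the terminal nitrogen N5. C1 and N8 are the carbon and the nitrogen of the cyano group in `COC[C:1]#[N:8]`, and C1 also carries the methoxymethyl group. No bond has to be broken outright. C7-N6, double in the diazo compound, drops to a single bond. C1-N8, triple in the cyano group, is drawn double in the ring. N6-N5 is drawn double on both sides of the arrow; N6 carries a positive and N5 a negative formal charge in the diazo compound, and `COC[C:1]1=[N:8][N:5]=[N:6][CH2:7]1` carries no formal charges. That molecule has a ring of five atoms: C1, N8, N5, N6 and C7. Three nitrogen atoms stand in a row in it, N8 bonded to C1 and N5, and N6 bonded to N5 and C7. The methoxymethyl group stays on C1 from one side of the arrow to the other, and C7 keeps its two hydrogens.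

The step drawn here, read from left to right, is a 1,3-dipolar cycloaddition of a diazo compound to a cyano group.

Four atoms carry the new bonds. In what follows, the bond orders are of Wiberg's kind, in the IAO basis. What follows is electronic energy at B3LYP-D3(BJ)/def2-SVP in the gas phase, with each barrier counted from the complex of the two partners, wherever nothing else is named. The pairs to look at are C7 with C1 and N5 with N8. 2% into the stretch of the path in which the bonds change, the electronic energy at B3LYP-D3(BJ)/def2-SVP in the gas phase stands at 8.8 kcal/mol above the complex of the two partners; C7-C1 is 2.56 Å long (bond order 0.07), N5-N8 is 2.67 Å long (0.04).

Where does the transition state lie? The transition state is reached at 37% of the stretch of the path in which the bonds change. How high does it stand? The calculation gives a barrier that comes to 18.7 kcal/mol in electronic energy above the complex of the two partners at B3LYP-D3(BJ)/def2-SVP in the gas phase. Beside it stands a barrier that comes to 20.5 kcal/mol in electronic energy above the complex of the two partners at ωB97M-V/def2-TZVP//B3LYP-D3(BJ)/def2-SVP in the gas phase. How far have the bond changes come at that point? Judged by how far the bond changes have come at the transition state, 34% on average (under 40% early, over 60% late), the transition state is early; the per cent of the stretch says where it lies on the way, which is another measure. Along the path the bonds change in one stage.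

The next point to read concerns C7-C1 and N5-N8 again. 76% into the stretch of the path in which the bonds change, the electronic energy at B3LYP-D3(BJ)/def2-SVP in the gas phase stands at 3.2 kcal/mol above the complex of the two partners; C7-C1 is 1.54 Å long (bond order 0.92), N5-N8 is 1.94 Å long (0.66). The point at 76% of that stretch is not the path's end: its energy stands 12.1 kcal/mol above the minimum at the product end of the path. For the step as a whole, the calculation finds a reaction energy of -8.9 kcal/mol in electronic energy between the minima at the two ends of the path at B3LYP-D3(BJ)/def2-SVP in the gas phase.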